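Which bonds change in this reaction, and what sits on the atoms that react?

Start with the drawing: `CC(C)[C:6](C)=[C:2]=O.FC(F)(F)[CH:5]=[O:1]>>CC(C)[C@:6]1(C)[C:2](=O)[O:1][C@@H:5]1C(F)(F)F`. On the left, C6 of the ketene carries a methyl group and an isopropyl group and is double-bonded to C2, which bears one further oxygen. The partner is trifluoroacetaldehyde, an aldehyde whose carbon C5 carries a hydrogen and a trifluoromethyl group and is double-bonded to O1. As drawn, from left to right, this step is a [2+2] cycloaddition of a ketene with a carbonyl compound to a beta-lactone.

On the right stands one molecule, `CC(C)[C@:6]1(C)[C:2](=O)[O:1][C@@H:5]1C(F)(F)F`, with a four-membered ring. Its ring is made of C6, C2, O1 and C5, with C2 between C6 and O1. Two bonds are new: C6-C5 links the alkyl-bearing ketene carbon to the aldehyde carbon, and C2-O1 links the central ketene carbon to the aldehyde oxygen. No bond is gone outright. C6-C2 drops to a single bond, and C5-O1 drops to a single bond. The oxygen outside the ring on C2 makes that atom the carbonyl carbon of the lactone. The trifluoromethyl group on C5 and the isopropyl group on C6 now stand on neighbouring ring atoms. The drawing fixes the configuration at both C6 and C5.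

Reaction energies are differences between the separate, relaxed molecules of the two sides; all energies are electronic energies in the gas phase; only the level of the energy changes: the geometries are those of B3LYP-D3(BJ)/def2-SVP. This step's reaction energy reads -33.7 kcal/mol at B3LYP/def2-SVP and -40.7 kcal/mol at B3LYP-D3(BJ)/def2-SVP: a shift of -7.0 kcal/mol. For this class (383 counted steps), the shift has its median at -5.6 kcal/mol; -7.2 kcal/mol to -4.3 kcal/mol holds eight of ten; this step, one of those counted, lies inside that span. As to a further step of the class, take 5.6 kcal/mol off the value at B3LYP/def2-SVP, and the result estimates its reaction energy at B3LYP-D3(BJ)/def2-SVP, allowing 1.6 kcal/mol, as far as that span reaches from the median; the margin is on the shift between the two levels alone, not on how accurate either level is. This step by the rule: -33.7 kcal/mol less 5.6 kcal/mol comes to -39.3 kcal/mol, where B3LYP-D3(BJ)/def2-SVP gives -40.7 kcal/mol, a gap of 1.4 kcal/mol, inside the margin.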